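Which bonds change in the step `[CH:7](=[CH2:6])CN(C(=O)c1c2ccccc2ccc1O)c1[c:5]cc(cc1Cl)[N+]([O-])=O>>[O-][N+](=O)c1c[c:5]2[CH2:6][CH:7]CN(C(c3c(ccc4ccccc43)O)=O)c2c(c1)Cl`, what does its transition state look like, and how high is its barrier?

C6-C5 has to be made, and it is the one bond drawn as forming; the drawing shows none breaking. C6-C7, the double bond of the allyl group, becomes a single bond. The step is a closure of a six-membered ring by an aryl radical onto an allyl group.

Now the neighbours of the reacting atoms. C5 is the ring carbon that carries the radical in the reactant, and it stands next to the ring carbon bearing the amide nitrogen. That nitrogen also holds the carbonyl group of the hydroxynaphthyl amide and the methylene group that links it to C7. C6 is the terminal methylene carbon of the alkene. On the benzene ring, a chlorine sits on the other side of the nitrogen-bearing carbon, and a nitro group stands meta to C5. In the product the radical centre is drawn on C7.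

How long are C6-C5 and C6-C7 at the saddle? The optimised geometries give C6-C5 at 2.35 Å at the saddle, beside a C6-C7 separation of 1.34 Å in the transition structure. For comparison, the computation shows C6-C7 of length 1.32 Å in the path's first minimum, and C6-C7 measuring 1.49 Å at the product end of the path, with C6-C5 at 1.51 Å at the product end.

How high does the barrier lie, and where does the step end? Turning to energy, numbers mean gas-phase free energy (298 K and 1 atm, low modes treated after Grimme), counted from the minimum at the start of the path. The origin of both energies and geometries is a neural network potential named OrbMol v2. The computation finds a barrier of 4.4 kcal/mol. The step comes out with a -38.8 kcal/mol reaction energy, from the first minimum to the last. The path began from a single initial conformer. The potential imitates ωB97M-V/def2-TZVPD.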